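The forecaster could see the two drawn structures, the bonds that change, the level of theory and the medium; it could see no length, no charge and no energy of the calculation. The structures are quickly read. One reactant is an anion, a carboxylate that bears a trifluoromethyl group on its carboxyl carbon. The other is a neutral bromide whose methylene carbon also bears a trifluoromethyl group. In the naming used below, partner A is `O=[C:9]([O-:8])C(F)(F)F`, which bears O8 and C9, and partner B is `FC(F)(F)[CH2:1][Br:3]`, which bears C1 and Br3. The whole reaction is `O=[C:9](C(F)(F)F)[O-:8].FC(F)(F)[CH2:1][Br:3]>>O=[C:9](C(F)(F)F)[O:8][CH2:1]C(F)(F)F.[Br-:3]`. O8 carries the formal negative charge on the reactant side, and bromide carries it on the product side. The O8-C1 bond forms and the C1-Br3 bond breaks, and the products are an ester, `O=C(OCC(F)(F)F)C(F)(F)F`, and free bromide.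

From these structures the forecaster reasoned toward a barrier. It reasoned that the trifluoromethyl group next to the methylene carbon would make backside attack harder than in a bromide that lacks it, because the fluorines should destabilise the arrangement around the attacked carbon and should repel the incoming oxygen. The forecaster judged the anion to be a weak nucleophile, and it thought that the charge would be spread over the carboxylate and given up reluctantly. The forecaster thought that the aprotic medium might help somewhat. A reluctant nucleophile and a deactivated electrophile should, the forecaster concluded, give a barrier above that of an ordinary displacement of bromide by a good anion, and it expected the cost of bringing two molecules together to be part of that free energy. For the geometry, the forecaster pictured a carbon-bromine bond that would be stretched beyond its length in the reactant. It expected the carbon-oxygen contact to be still longer than the finished ester bond. As to the position of the saddle point, the forecaster argued that the weak nucleophile and the fluorines would push it toward the product side, and it guessed a late transition state.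

Now the calculation, beginning with the geometry. The path has a single stage, and the saddle point on it has a single imaginary frequency of 460i cm-1. Within that mode, O8-C1 makes up 59% of the stretching of the two forming and breaking bonds in the imaginary mode, and C1-Br3 makes up 41% of the stretching of the two forming and breaking bonds in the imaginary mode. For the new bond the optimised saddle point has O8-C1 at 2.01 Å at the transition state. On this distance, the forecast of 2.00 Å for O8-C1 is 0.01 Å shorter than the calculated value and counts as a hit. The finished ester shows O8-C1 at 1.43 Å at the product end of the path. The bond to the leaving group starts with C1-Br3 at 1.95 Å at the reactant end of the path, and the saddle point has C1-Br3 at 2.49 Å at the transition state. The forecast of 2.45 Å for C1-Br3 is 0.04 Å shorter than the calculated value and counts as a hit.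

The next question is how high the saddle point lies. As a convention for what comes next, energies are given in free energy (low modes after Grimme, 1 atm) at ωB97M-V/def2-TZVP//B3LYP-D3(BJ)/ma-def2-SVP (with p functions on hydrogen) in a conductor-like polarizable continuum model of acetonitrile, unless something else is named, and a barrier is counted from the separated molecules; the geometries were optimised in that medium too. The two sides of the reaction are linked by a reaction energy in free energy (low modes after Grimme, 1 atm) between the separate, relaxed molecules of the two sides at ωB97M-V/def2-TZVP//B3LYP-D3(BJ)/ma-def2-SVP (with p functions on hydrogen) in a conductor-like polarizable continuum model of acetonitrile that comes to -1.8 kcal/mol. The displacement itself has a 36.7 kcal/mol barrier in free energy (low modes after Grimme, 1 atm) above the separated molecules at ωB97M-V/def2-TZVP//B3LYP-D3(BJ)/ma-def2-SVP (with p functions on hydrogen) in a conductor-like polarizable continuum model of acetonitrile. Set beside this number, the blind forecast of 27.0 kcal/mol for the barrier in free energy (low modes after Grimme, 1 atm) above the separated molecules at ωB97M-V/def2-TZVP//B3LYP-D3(BJ)/ma-def2-SVP (with p functions on hydrogen) in a conductor-like polarizable continuum model of acetonitrile lies 9.7 kcal/mol under the calculated value.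

What remains is how the electrons have moved at the saddle point. For this purpose the charges are IAO charges and the bond orders are of Wiberg's kind, in the IAO basis, at B3LYP-D3(BJ)/ma-def2-SVP (with p functions on hydrogen). The oxygen is found as O8 with a charge of -0.65 e at the reactant end of the path and as O8 with a charge of -0.50 e at the transition state. The bromine is found as Br3 with a charge of -0.05 e at the reactant end of the path and as Br3 with a charge of -0.58 e at the transition state. Counted over whole molecules, partner A has given up 0.32 e of charge at the transition state. The bond orders show an O8-C1 bond order of 0.36 at the transition state and a C1-Br3 bond order of 0.49. Within the carboxylate the calculation finds a C9-O8 bond order of 1.37. Expressed as progress, O8-C1 stands at 39% of its change in bond order, and C1-Br3 stands at 51% of its change in bond order. Over both bonds, the two forming and breaking bonds have made 45% of their change in bond order on average. Regarding the place of the saddle point along the path, the blind forecast that the transition state would be late does not hold: this is a central transition state.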